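A: Picture the structures alone: `c1ccccc1-n1c(=O)c([c:3]([O-:4])cn1)OC.c1(ccc(F)cc1)[CH2:1][Br:9]>>Fc1ccc([CH2:1][O:4][c:3]2c(OC)c(n(-c3ccccc3)nc2)=O)cc1.[Br-:9]`. The forecaster reasoned that O4 would attack C1 from the side opposite the bromine.

B: What does the drawing itself commit us to?

A: As drawn, the step is a substitution of halide by an aryloxide. As drawn, O4 bears the negative charge on the left. C1 is the methylene carbon on the fluorinated ring. A new bond joins O4 to C1, the bond between C1 and Br9 breaks, and bromide stands alone on the right.

B: How good a nucleophile did the forecaster take that oxygen to be?

A: The forecaster judged it fairly weak for an oxygen anion. It reasoned that the charge would spread into the ring, the ring carbonyl and the ring nitrogens, though it was mistaken about the nitrogens, as resonance carries the charge to the methoxy-bearing carbon and the carbonyl oxygen. That should push the barrier above that of a simple alkoxide. The barrier should sit close to that of a phenoxide or slightly above it.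

B: And what pulled the other way?

A: The forecaster argued that the benzylic carbon would be a good substitution centre. It reasoned that the aromatic ring would help carry the charge. Bromide should also be a good leaving group. The forecaster weighed these effects and named one figure for the barrier.

B: And the geometry of the saddle point?

A: The forecaster expected the carbon-bromine bond to be stretched there. It expected the forming carbon-oxygen bond to be long too, and it gave a figure for each.

B: Which energies do we count?

A: The source of both energies and geometries is the neural network potential OrbMol v2. Throughout, barriers count from the complex of both partners, as gas-phase electronic energy, unless said otherwise.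

B: So how high is the step?

A: The calculation arrives at a barrier of 15.8 kcal/mol. The blind forecast of 13.0 kcal/mol for the barrier lies 2.8 kcal/mol under the calculated value. The path was traced from a single starting conformer.

B: How far have the bonds changed at the saddle point?

A: GFN2-xTB gave both the charges and the Wiberg bond orders. The structure there has a bond order of 0.33 for O4-C1 at the saddle beside a bond order of 0.43 for C1-Br9. The oxygen's bond to the ring shows a bond order of 1.34 for C3-O4.

B: Now the lengths. What of the new bond?

A: The optimised structures give an O4-C1 separation of 1.45 Å at the path's product end and O4-C1 at 2.00 Å at the saddle. The guess of 2.00 Å for O4-C1 is exactly the calculated value.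

B: And the bond to bromine?

A: Here the computed geometries have a C1-Br9 separation of 1.98 Å in the path's first minimum and C1-Br9 at 2.54 Å at the saddle. The guess of 2.37 Å for C1-Br9 is 0.17 Å shorter than the calculated value. The potential stands in for ωB97M-V with def2-TZVPD.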